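The bonds to make and break, by label, come straight off the drawing: `[CH:4]#[N+:3][S-:9].c1cc([C:1]2=[CH:5]CCC2)ccn1>>c1cc([C@@:1]23CCC[C@@H:5]2[S:9][N:3]=[CH:4]3)ccn1`. As drawn, from left to right, this step is a 1,3-dipolar cycloaddition of a nitrile sulfide to an alkene. On the left, the nitrile sulfide is a chain of three heavy atoms: C4, carrying one hydrogen, is triple-bonded to N3, and S9 sits on the other side of N3. N3 carries a formal plus charge and S9 a formal minus. Its partner is a cyclopentene with a pyridine ring on one alkene carbon, attached through the ring position opposite the pyridine nitrogen. In that alkene, C1 bears the pyridine ring and C5 bears a hydrogen, and each is tied to a methylene of the carbocycle. On the right stands one molecule with no formal charges: two five-membered rings sharing one bond, one all carbon, the other holding sulfur and nitrogen. C4-C1 forms and S9-C5 forms, the two new bonds. C1-C5 drops to a single bond, and it is the bond the two rings share. C4-N3, triple on the left, is drawn double on the right. C1 now has four carbon neighbours: the pyridine carbon, C4, C5 and a methylene. C5 has S9, C1, a methylene and its hydrogen. Both are stereocentres in the product, with the configuration as drawn.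

One set of geometries, optimised at B3LYP-D3(BJ)/def2-SVP, serves both levels; the energies are electronic, in the gas phase; reaction energies are differences between the separate, relaxed molecules of the two sides. From B3LYP/def2-SVP to B3LYP-D3(BJ)/def2-SVP this step's reaction energy goes from -33.4 kcal/mol to -43.7 kcal/mol; that is a shift of -10.3 kcal/mol. Within the class, over 792 counted steps, the shift has a median of -10.1 kcal/mol, eight of ten from -11.9 kcal/mol to -8.1 kcal/mol; this step is among those counted and lies inside that span. For a further step in this class, take 10.1 kcal/mol off the value at B3LYP/def2-SVP, and the result estimates its reaction energy at B3LYP-D3(BJ)/def2-SVP; the margin is 2.0 kcal/mol (how far the span above reaches from its median); the margin tells how well the one level can stand in for the other in this class, not how accurate either is. On this step: -33.4 kcal/mol less 10.1 kcal/mol gives -43.5 kcal/mol, where B3LYP-D3(BJ)/def2-SVP gives -43.7 kcal/mol; 0.2 kcal/mol apart, inside the margin. With the geometries unchanged, a better level, ωB97M-V/def2-TZVP, gives this step a reaction energy of -51.6 kcal/mol.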